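`COC(=O)[N-:1][N+:8](C)=[CH2:3].Br[C:4]#[CH:9]>>COC(=O)[N:1]1[N:8](C)[CH2:3][C:4](Br)=[CH:9]1`

`COC(=O)[N-:1][N+:8](C)=[CH2:3].Cl[C:4]#[CH:9]>>COC(=O)[N:1]1[N:8](C)[CH2:3][C:4](Cl)=[CH:9]1`

One class holds both reactions shown: taken from left to right as drawn, either one is a 1,3-dipolar cycloaddition of an azomethine imine to an alkyne.

The bromo member and the chloro member share their left-hand partner, the azomethine imine: N1 carries the negative charge and a methoxycarbonyl group, N8 carries the positive charge and a methyl group, and C3 is a methylene end joined to N8 by a double bond. The second partner on the left of each reaction is an alkyne, with a triple bond between C4 and C9 and a hydrogen on C9. On the right of each reaction stands one molecule, built on a five-membered ring. Going round that ring, the atoms are N1, N8, C3, C4 and C9. The right-hand side has two new bonds: C3-C4 forms between the methylene end and one alkyne carbon, and N1-C9 forms between the anionic nitrogen and the other. C3-N8 drops to a single bond, C4-C9 drops to a double bond, and the formal charges on N1 and N8 are gone. The one group changed is the halogen: bromine in the bromo member, chlorine in the chloro member. On both sides it sits directly on C4, an atom whose bonds change.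

Lower means further towards the negative; at 1.0 kcal/mol or less apart, two reaction energies are too close to call; the four reaction energies are electronic energies, computed at B3LYP-D3(BJ)/def2-SVP; the same structures, those optimised in the gas phase, are used in both media; either member's reaction energy is a difference between the separate, relaxed molecules of the two sides: right-hand side less left-hand side.

The bromo member has a reaction energy of -73.4 kcal/mol in the gas phase, the chloro member one of -69.3 kcal/mol; the bromo member's reaction energy is the lower of the two, by 4.1 kcal/mol.

In a conductor-like polarizable continuum model of toluene the reaction energy of the bromo member is -70.5 kcal/mol and that of the chloro member -66.8 kcal/mol; the bromo member's reaction energy is the lower of the two, by 3.7 kcal/mol.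

Run the chloro member's reaction forwards and the bromo member's backwards, on paper: the energy of that exchange is the chloro member's reaction energy less the bromo member's.

The step from the gas phase to the conductor-like model of toluene changes the reaction energy of the bromo member by +2.9 kcal/mol and that of the chloro member by +2.5 kcal/mol; the difference was +4.1 kcal/mol and becomes +3.7 kcal/mol: a change of 0.4 kcal/mol.

In this class, where 263 pairs of 257 reactions are counted, one reaction energy shifts by 3.1 kcal/mol and a pair's difference by 0.3 kcal/mol (median sizes); in eight pairs out of ten the difference changes by 0.7 kcal/mol at most; for the 197 pairs that can be ranked in the gas phase, the ranking in the conductor-like model of toluene is the same in 191, reversed in none and too close to call in 6; the pairs counted for the class include this pair.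

If a pair is a new one of this class, the difference in the conductor-like model of toluene can be put equal to the one in the gas phase, a rule that is off by 0.7 kcal/mol or less eight times out of ten; of the 197 ranked pairs the ranking survives in 191; one reaction energy alone shifts by 3.1 kcal/mol in the median, at least double the 0.3 kcal/mol of a difference; the accuracy of the continuum model is not what these counts test.

This pair's own difference changes by 0.4 kcal/mol between the two settings, within the rule's 0.7 kcal/mol; the bromo member stays the lower member, in the gas phase and in the conductor-like model of toluene.

How often such an estimate holds was counted on some computed cases of the class; for further cases it may hold less often.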